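My notes give several barriers for one and the same saddle point, so what does "the barrier" of this step actually mean?

Let us begin with the drawing, before any energy: `[CH:4]#[N+:7][S-:8].N#CC[C:3]1=[CH:2]CCCC1>>N#CC[C@:3]12CCCC[C@H:2]1[S:8][N:7]=[CH:4]2`. On the left stands a small molecule, a chain of three heavy atoms. C4 carries one hydrogen and a triple bond to N7, N7 carries the positive charge, and S8, bonded to N7, carries the negative charge. Its partner is built on a six-membered carbon ring holding one double bond. That double bond joins C3 and C2. C3 also bears a side chain, a methylene group ending in a cyano group, and C2 bears one hydrogen. On the right, C4-C3 is a new bond, S8-C2 is a new bond, C3-C2 drops to a single bond, and C4-N7 stands as a double bond. The product has a new five-membered ring fused to the old one. As drawn, from left to right, this step is a 1,3-dipolar cycloaddition of a nitrile sulfide to an alkene.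

Two things stay open. How high does the saddle point between these two ends lie? And how far does that height move when the method of calculation or the surrounding medium changes?

Before any height can be named, its terms have to be fixed: barriers are counted from the separated molecules; unless something else is named they are given in electronic energy, in the gas phase, at ωB97M-V/def2-TZVP//B3LYP-D3(BJ)/def2-SVP. In those terms, the calculation finds a barrier of 11.3 kcal/mol in electronic energy above the separated molecules at ωB97M-V/def2-TZVP//B3LYP-D3(BJ)/def2-SVP in the gas phase.

Now hold the geometries still and swap only the method used for the energy. The barrier in electronic energy above the separated molecules in the gas phase, always with the saddle point and the minima on both sides as optimised at B3LYP-D3(BJ)/def2-SVP, comes to 5.9 kcal/mol at B3LYP-D3(BJ)/def2-SVP, 8.7 kcal/mol at B3LYP-D3(BJ)/def2-TZVP, 10.2 kcal/mol at M06-2X/6-31G(d), 10.3 kcal/mol at ωB97X-D/def2-SVP and 11.3 kcal/mol at ωB97M-V/def2-TZVP. Each of those figures belongs to one and the same saddle point.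

It helps to read them against the method that produced the geometries. First, in electronic energy in the gas phase, the change from B3LYP-D3(BJ)/def2-SVP to B3LYP-D3(BJ)/def2-TZVP//B3LYP-D3(BJ)/def2-SVP raises the barrier, counted from the separated molecules, by 2.8 kcal/mol. Then, in electronic energy in the gas phase, the change from B3LYP-D3(BJ)/def2-SVP to M06-2X/6-31G(d)//B3LYP-D3(BJ)/def2-SVP raises the barrier, counted from the separated molecules, by 4.3 kcal/mol. Last of the three, in electronic energy in the gas phase, the change from B3LYP-D3(BJ)/def2-SVP to ωB97X-D/def2-SVP//B3LYP-D3(BJ)/def2-SVP raises the barrier, counted from the separated molecules, by 4.4 kcal/mol.

The medium comes at the end. Here the method stays the one of the geometries, and a continuum takes the place of empty space. One solvent comes with two continuum models. Going from the gas phase to a conductor-like polarizable continuum model of acetonitrile at B3LYP-D3(BJ)/def2-SVP, in electronic energy, raises the barrier, counted from the separated molecules, by 3.4 kcal/mol, and going from the gas phase to the SMD (solvation model based on density) continuum model of acetonitrile at B3LYP-D3(BJ)/def2-SVP, in electronic energy, raises the barrier, counted from the separated molecules, by 3.6 kcal/mol. The second solvent gets the same pair of models. Going from the gas phase to a conductor-like polarizable continuum model of toluene at B3LYP-D3(BJ)/def2-SVP, in electronic energy, raises the barrier, counted from the separated molecules, by 1.7 kcal/mol, and going from the gas phase to the SMD (solvation model based on density) continuum model of toluene at B3LYP-D3(BJ)/def2-SVP, in electronic energy, raises the barrier, counted from the separated molecules, by 2.6 kcal/mol.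

Where does the step lead, then? The path ends with a -33.2 kcal/mol reaction energy in electronic energy between the minima at the two ends of the path at B3LYP-D3(BJ)/def2-SVP in the gas phase. The same path shows a -42.5 kcal/mol reaction energy in electronic energy between the minima at the two ends of the path at ωB97M-V/def2-TZVP//B3LYP-D3(BJ)/def2-SVP in the gas phase.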